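Our forecaster could see the structures, the bonds that change, the level and the medium, and what was asked; it could see no number of the calculation. You have the same drawing in front of you: `CCC(CC)c1noc2cc(ccc12)Nc1c2[n:1]ccnc2[nH]n1.c1c(F)ccc(c1)[CH2:9][Br:3]>>o1nc(C(CC)CC)c2c1cc(Nc1c3[n+:1](ccnc3[nH]n1)[CH2:9]c1ccc(cc1)F)cc2.[Br-:3]`. Which atoms should you look at? N1 is a ring nitrogen of the substrate. C9 is the methylene carbon of the fluorobenzyl bromide, and it carries Br3. Between the two sides, N1-C9 forms and C9-Br3 breaks. The product side has a positively charged N1 and a bromide anion.

As drawn, the step is a substitution of halide by the ring nitrogen of a pyridine-type heteroarene.

What did the forecaster make of this? The forecaster reasoned that two neutral molecules would become a charge-separated pair of ions, with nothing around them to stabilise the charges. The benzylic position should help, and bromide should be a good leaving group. The forecaster judged N1 to be a weak nucleophile, its lone pair held tightly in an electron-poor ring. The fused pyrazole and the amino group could donate some density. The large substrate might partly offset the cost of separating charge by stabilising the ionic transition state. The forecaster expected an electronic barrier from the separated molecules, and it reasoned that bringing two molecules together at standard pressure should add a free-energy cost. And the geometry? The forecaster reasoned that a charge-separating step should stretch the carbon-bromine bond well beyond its normal value. The forecaster expected the forming N1-C9 bond to be fairly advanced but loose at the benzylic centre.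

Now the calculation. The neural network potential OrbMol v2 produced both geometries and energies. Values are gas-phase free energy (Grimme's treatment of low modes, 298 K, 1 atm), measured from the separate molecules, except where stated.

How high is the climb? You are looking at a barrier that comes to 38.5 kcal/mol. The blind forecast of 31.0 kcal/mol for the barrier was 7.5 kcal/mol too low. The barrier belongs to one starting conformer.

Next, look at the three reacting atoms. The computed structure shows an angle N1-C9-Br3 of 162° in the transition state. Bond orders (Wiberg) and charges are from GFN2-xTB. For the two changing bonds you get a bond order of 0.45 for N1-C9 at the transition state and a bond order of 0.33 for C9-Br3. Where has the charge gone? Here the substrate has given up charge at the transition state, and the fluorobenzyl bromide has taken up charge at the transition state.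

Take the bond to bromine. You have C9-Br3 at 1.97 Å at the path's start and C9-Br3 measuring 2.67 Å at the saddle. The guess of 2.50 Å for C9-Br3 was 0.17 Å too short.

And the bond to nitrogen? The computed geometries give an N1-C9 distance of 1.49 Å at the path's product end and N1-C9 measuring 1.92 Å at the transition state. The forecast of 2.03 Å for N1-C9 proved 0.11 Å too long. The potential was built to copy ωB97M-V/def2-TZVPD.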